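The bonds to be made and broken are read off `N#Cc1cccc([C:4]2=[C:9](C(F)(F)F)[CH2:5][C:7](=[O:8])[CH2:2]2)c1>>N#Cc1cccc([C:4]([C:9](C(F)(F)F)=[CH2:5])=[CH2:2])c1.[C-:7]#[O+:8]`: C5-C7 and C2-C7 break, and no bond forms between atoms that were apart in the reactant. C5-C9 and C4-C2 rise to double bonds, C9-C4 drops to a single bond, and C7-O8 rises to a triple bond.

The step drawn here, read from left to right, is a cheletropic loss of carbon monoxide from a cyclic ketone to a diene.

What is the reactant? It holds a five-membered ring of C4, C9, C5, C7 and C2. The ring is a ketone: C7 is the carbonyl carbon, double-bonded to O8 and bonded to two methylene carbons, C5 and C2. The one carbon-carbon double bond of the ring joins C4 and C9, on the far side of the ring from C7. C4 is bonded to C2, and C9 is bonded to C5.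

What sits at the reacting atoms? C4 bears a benzene ring with a cyano group meta to the point of attachment. C9 bears a trifluoromethyl group. C5 and C2 each carry two hydrogens. No bond inside the benzene ring, the cyano group or the trifluoromethyl group changes as drawn.

What stands on the right of the arrow? The five-membered ring is gone, and there are two molecules. One is carbon monoxide, made of C7 and O8, drawn with a formal negative charge on C7 and a formal positive charge on O8. The other is an open-chain diene with methylene ends at C2 and C5, and C4 and C9 keep their substituents.

Geometries from B3LYP-D3(BJ)/def2-SVP; on them electronic energies in the gas phase, barriers from the reactant at its lowest located minimum.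

+1.1 kcal/mol: by so much this step's barrier moves from B3LYP-D3(BJ)/def2-SVP, 54.8 kcal/mol, to ωB97M-V/def2-TZVP, 55.9 kcal/mol.

Among the 378 steps of its class computed alike the median move is +2.5 kcal/mol; between +1.2 kcal/mol and +3.4 kcal/mol lie eight of ten: this step lies under the lower end of that span.

Add the class's median to a barrier at B3LYP-D3(BJ)/def2-SVP: in eight of ten or more of these steps the sum lay within 1.3 kcal/mol of the barrier at ωB97M-V/def2-TZVP; on a next step of the class allow for as much.

For this step the sum did not come within the allowance: 57.3 kcal/mol, 1.4 kcal/mol from its barrier at ωB97M-V/def2-TZVP.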